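In `[CH2:7]=[N+:6]=[N-:3].CC[CH:4]=[S:8]>>CC[C@H:4]1[N:3]=[N:6][CH2:7][S:8]1`, the terminal carbon C7 of the diazo compound carries two hydrogens and no other group, while C4 of the thiocarbonyl group carries one hydrogen and an ethyl group. As drawn, from left to right, this step is a 1,3-dipolar cycloaddition of a diazo compound to a thiocarbonyl group. The left side holds diazomethane, `[CH2:7]=[N+:6]=[N-:3]`, a chain of C7, N6 and N3 with a formal positive charge on N6 and a formal negative charge on N3, and propanethial, `CC[CH:4]=[S:8]`, in which C4 is doubly bonded to S8. The right side holds one molecule, `CC[C@H:4]1[N:3]=[N:6][CH2:7][S:8]1`, a five-membered ring of C4, N3, N6, C7 and S8 with no formal charges. Two bonds are new there: C7-S8 and N3-C4. C7-N6 drops to a single bond, and S8-C4 drops to a single bond. In the ring, C7 is a methylene group between N6 and S8. C4 carries the ethyl group, one hydrogen, N3 and S8; it is a stereocentre, drawn with one configuration. Reaction energies are differences between the separate, relaxed molecules of the two sides; both levels are run on one set of geometries, from B3LYP-D3(BJ)/def2-SVP; electronic energies in the gas phase are used throughout. From M06-2X/def2-TZVP to ωB97M-V/def2-TZVP this step's reaction energy goes from -36.4 kcal/mol to -38.7 kcal/mol, a shift of -2.3 kcal/mol. For this class (71 counted steps), the shift has its median at -3.3 kcal/mol; -4.0 kcal/mol to -2.6 kcal/mol holds eight of ten; among those counted, this step lies over that span. With a further step of this class in hand, its reaction energy at M06-2X/def2-TZVP less 3.3 kcal/mol stands for the one at ωB97M-V/def2-TZVP, usually to within 0.7 kcal/mol (how far that span reaches from its median); it is the shift's spread that the margin measures: how near either level comes to the true value is another matter. Applied to this step, the rule turns -36.4 kcal/mol into -39.7 kcal/mol (less 3.3 kcal/mol), where ωB97M-V/def2-TZVP gives -38.7 kcal/mol; the difference, 1.0 kcal/mol, is outside the margin.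

How often such an estimate holds was counted on some computed cases of the class; for further cases it may hold less often.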